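Stand with me at the reactant end of the path, where every bond is still as drawn. The molecule is `C=[CH:9][CH2:8]C[C:5](=O)[NH:6]C`. Read along the chain: a terminal vinyl group ends at C9, C9 is bonded to the methylene carbon C8, one further methylene group links C8 to the carbonyl carbon C5, and C5 carries the nitrogen N6 with its methyl group. What comes out at the other end? Two molecules, `O=[C:5]1C[CH2:8]1` and `C=[CH:9][NH:6]C`.

Now compare the drawings and list what has to happen. C8-C5 forms, and that closes a ring of three carbons. N6-C9 forms, and that puts the nitrogen on the vinyl group. C8-C9 breaks. N6-C5 breaks. So two bonds are made and two are given up, and the four reacting atoms C5, N6, C9 and C8 make a ring of four atoms at the transition state.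

That leaves you with questions. Do the four bonds change together or one after the other? Where on the way does the transition state lie? How high is the barrier?

Two conventions are needed for the walk. On bonding, by bond order is meant the Wiberg bond order in the IAO basis. On energies, unless something else is named, an energy here is an electronic energy at B3LYP-D3(BJ)/def2-SVP in the gas phase, and a barrier is counted from the minimum at the reactant end of the path.

Look at the four-membered arrangement near the reactant end and ask where the four atom pairs stand; the calculation gives that at 1% of the stretch of the path in which the bonds change the electronic energy at B3LYP-D3(BJ)/def2-SVP in the gas phase is 35.6 kcal/mol above the minimum at the reactant end of the path, with C8-C5 at 2.38 Å (bond order 0.01), N6-C9 at 2.09 Å (0.14), C8-C9 at 1.57 Å (1.01), N6-C5 at 1.38 Å (1.12).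

Which of the changes comes ahead of which? For the nitrogen's new bond and the ring-closing bond, the calculation gives that along the path N6-C9 changes before C8-C5. And for the two bonds at the nitrogen, along the path N6-C5 lags behind N6-C9. What about the chain bond that is given up? Here along the path C8-C9 changes before C8-C5, and along the path N6-C5 lags behind C8-C9.

Where is the top of the path? According to the calculation, the transition state comes at 39% of the stretch of the path in which the bonds change. Does the path pause anywhere on the way? The calculation says that the path runs in one stage.

How high is that top? The calculation gives a barrier of 96.4 kcal/mol in electronic energy above the minimum at the reactant end of the path at B3LYP-D3(BJ)/def2-SVP in the gas phase. On the same geometries, a second method gives a barrier of 98.8 kcal/mol in electronic energy above the minimum at the reactant end of the path at ωB97M-V/def2-TZVP//B3LYP-D3(BJ)/def2-SVP in the gas phase.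

Now pass over the top and go to the product end. Keep your eye on the same four atom pairs, above all on the small ring and on what still links the nitrogen to the carbonyl carbon; the calculation finds that at 99% of the stretch of the path in which the bonds change the electronic energy at B3LYP-D3(BJ)/def2-SVP in the gas phase is 60.8 kcal/mol above the minimum at the reactant end of the path, with C8-C5 at 1.48 Å (bond order 0.96), N6-C9 at 1.39 Å (1.12), C8-C9 at 2.96 Å (0.00), N6-C5 at 2.17 Å (0.18).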